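In `CO[C:3]([O:9][C@H:2](C(N)=O)[CH:6]=[CH2:8])=[CH2:7]` the carbon C2 carries three things besides its hydrogen: a primary amide group, the vinyl unit made of C6 and C8, and the oxygen O9. That oxygen is bonded on its other side to C3, which also bears a methoxy group and the terminal methylene C7. Read along the chain, the atoms C7, C3, O9, C2, C6 and C8 stand in an unbroken row, with a double bond at each end of it. The product `CO[C:3](=[O:9])[CH2:7][CH2:8]/[CH:6]=[CH:2]/C(N)=O` shows what becomes of this row. C7-C8 forms between the two methylene ends, and O9-C2 breaks. C3-O9 rises to a double bond, so that C3 ends as the carbonyl carbon of a methyl ester, and C2-C6 rises to a double bond next to the amide group. C7-C3 drops to a single bond, and C6-C8 drops to a single bond. One bond forms and one breaks in the same step, and no atom leaves the molecule. At the saddle point the reacting atoms form a ring of six atoms in a chair shape. How high does this saddle point lie above the reactant, and how does the answer depend on the level at which the energy is evaluated? A convention is needed for that: the level is B3LYP-D3(BJ)/def2-SVP in the gas phase and the energies are given in electronic energy, unless something else is named; a barrier is counted from the reactant at its lowest located minimum. The saddle point and the minima on both sides were optimised at that level, and each further level enters as a single point on those structures. For the geometry's own level the calculation finds a barrier in electronic energy above the reactant at its lowest located minimum at B3LYP-D3(BJ)/def2-SVP in the gas phase that comes to 19.2 kcal/mol. The step as a whole has a reaction energy in electronic energy between the separate, relaxed molecules of the two sides at B3LYP-D3(BJ)/def2-SVP in the gas phase that comes to -37.4 kcal/mol. The levels closest in name come next. The second level built on the same functional name yields a barrier in electronic energy above the reactant at its lowest located minimum at B3LYP/6-31G(d)//B3LYP-D3(BJ)/def2-SVP in the gas phase that comes to 18.4 kcal/mol; in electronic energy in the gas phase, the change from B3LYP-D3(BJ)/def2-SVP to B3LYP/6-31G(d)//B3LYP-D3(BJ)/def2-SVP moves the barrier, counted from the reactant at its lowest located minimum, by 0.8 kcal/mol, which counts as about the same. Its energy balance is a reaction energy in electronic energy between the separate, relaxed molecules of the two sides at B3LYP/6-31G(d)//B3LYP-D3(BJ)/def2-SVP in the gas phase that comes to -39.9 kcal/mol. With the basis set of the geometry kept, in electronic energy in the gas phase, the change from B3LYP-D3(BJ)/def2-SVP to PBE0-D3(BJ)/def2-SVP//B3LYP-D3(BJ)/def2-SVP raises the barrier, counted from the reactant at its lowest located minimum, by 3.0 kcal/mol. What does a range-separated level give for the same saddle point? Here in electronic energy in the gas phase, the change from B3LYP-D3(BJ)/def2-SVP to ωB97X-D/6-311+G(d,p)//B3LYP-D3(BJ)/def2-SVP raises the barrier, counted from the reactant at its lowest located minimum, by 3.9 kcal/mol. Two levels remain, which share a functional name and differ in basis set. The first of them leads to a barrier in electronic energy above the reactant at its lowest located minimum at M06-2X/6-31G(d)//B3LYP-D3(BJ)/def2-SVP in the gas phase that comes to 24.7 kcal/mol, and in electronic energy in the gas phase, the change from B3LYP-D3(BJ)/def2-SVP to M06-2X/6-31G(d)//B3LYP-D3(BJ)/def2-SVP raises the barrier, counted from the reactant at its lowest located minimum, by 5.5 kcal/mol. The second leads to a barrier in electronic energy above the reactant at its lowest located minimum at M06-2X/def2-TZVP//B3LYP-D3(BJ)/def2-SVP in the gas phase that comes to 26.0 kcal/mol, and in electronic energy in the gas phase, the change from B3LYP-D3(BJ)/def2-SVP to M06-2X/def2-TZVP//B3LYP-D3(BJ)/def2-SVP raises the barrier, counted from the reactant at its lowest located minimum, by 6.7 kcal/mol.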